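Which bonds change when these two molecules react, and what do the reacting atoms carry before and after? As drawn in `C/[N+:1]([CH2-:4])=[CH:9]\[C:8](C)=O.COCC[C:2]#[CH:6]>>COCC[C:2]1=[CH:6][C@H:9]([C:8](C)=O)[N:1](C)[CH2:4]1`, C9 carries one hydrogen and an acetyl group attached through C8, N1 carries a methyl group, C4 is a methylene end, C2 carries a methoxyethyl chain, and C6 carries one hydrogen. As drawn, from left to right, this step is a 1,3-dipolar cycloaddition of an azomethine ylide to an alkyne. In `[CH2-:4]/[N+:1](C)=[CH:9]/[C:8](C)=O`, N1 has a formal positive charge, C4 has a formal negative charge, and a double bond joins N1 to C9. In `[CH:6]#[C:2]CCOC`, a triple bond joins C2 to the terminal carbon C6, and the ether oxygen stands two carbons away from C2. Two bonds form: C9-C6 and C4-C2. C6-C2 is a double bond in the product, and the ylide's carbon-nitrogen double bond is a single bond there. The product `COCC[C:2]1=[CH:6][C@H:9]([C:8](C)=O)[N:1](C)[CH2:4]1` is a five-membered ring containing one nitrogen, and it has no formal charges. In this ring, C9 is a stereocentre and C4 is a methylene group between N1 and C2.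

Measured from the separated molecules, the two barriers share one level, B3LYP-D3(BJ)/def2-SVP in the gas phase, which also gave geometries and harmonic frequencies; in this class two molecules meet at the saddle point. The zero-point energy is the vibrational energy left at absolute zero; the saddle point's share less the starting point's is added to the electronic barrier. In electronic energy the barrier is 4.6 kcal/mol, with zero-point energy 5.5 kcal/mol: this step's correction comes to +0.9 kcal/mol. Counted over 209 of the class's steps, the correction has a median of +1.2 kcal/mol; the middle four fifths reach from +0.7 kcal/mol to +1.6 kcal/mol; the step told here lies inside that range. With only the electronic barrier of a further step in hand: add 1.2 kcal/mol, keep 0.5 kcal/mol as margin; at least four of five counted steps lay inside. Tried on this step: 4.6 kcal/mol and 1.2 kcal/mol add up to 5.8 kcal/mol; the calculation gives 5.5 kcal/mol: 0.3 kcal/mol off, inside the margin.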